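`[n:1]1[n:2][cH:8][o:5][cH:7]1`

A: Begin with the ring of four atoms in which the bonds change: N1, C7, O5 and C8. In the reactant `[n:1]1[n:2][cH:8][o:5][cH:7]1` three of its links are already there, N1 to C7, C7 to O5 and O5 to C8. The fourth side, from C8 back to N1, is open.

B: And the product?

A: `[N:1]1([CH:7]=[O:5])[N:2]=[CH:8]1`. N1-C8 forms, and with N2 between these two atoms a ring of three closes. O5-C8 breaks, so the ring of five atoms opens. O5 stays on C7, drawn there as a formyl group that hangs on N1.

B: So two bonds change as drawn, one made and one lost, both at C8. What do you want to know?

A: Three things. Do the two bonds change as one event or in sequence? Where on the path does the transition state lie? How high is the climb?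

B: Before any bond order comes up, say what the words mean.

A: Gladly: the charges are IAO charges and the bond orders are of Wiberg's kind, in the IAO basis.

B: And the energies?

A: For those, energies are given in electronic energy at B3LYP-D3(BJ)/def2-SVP in the gas phase, unless something else is named, and a barrier is counted from the minimum at the reactant end of the path.

B: Then walk the path from the reactant end. What is there to look at in the molecule?

A: Watch C8 and its two partners, the oxygen it holds and the nitrogen across the ring. The calculation finds that at 26% of the stretch of the path in which the bonds change the electronic energy at B3LYP-D3(BJ)/def2-SVP in the gas phase is 39.8 kcal/mol above the minimum at the reactant end of the path, with N1-C8 at 2.26 Å (bond order 0.14), O5-C8 at 2.02 Å (0.51).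

B: Is there a sequence that the calculation itself calls?

A: Yes: along the path N1-C8 lags behind O5-C8.

B: That takes us to the top. Where is it?

A: The calculation finds that the transition state comes at 73% of the stretch of the path in which the bonds change.

B: How high is it there?

A: The calculation gives a barrier of 82.3 kcal/mol in electronic energy above the minimum at the reactant end of the path at B3LYP-D3(BJ)/def2-SVP in the gas phase. On the same geometries it gives a barrier of 81.4 kcal/mol in electronic energy above the minimum at the reactant end of the path at ωB97M-V/def2-TZVP//B3LYP-D3(BJ)/def2-SVP in the gas phase.

B: What remains to look at beyond the top?

A: The three-membered ring. The question is how things stand between N1 and C8 near the product end, and what the energy is there.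

B: Go on.

A: According to the calculation, at 98% of the stretch of the path in which the bonds change the electronic energy at B3LYP-D3(BJ)/def2-SVP in the gas phase is 63.2 kcal/mol above the minimum at the reactant end of the path, with N1-C8 at 1.52 Å (bond order 0.88), O5-C8 at 2.39 Å (0.05).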